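`CC(=O)[CH:6]=[N+:8]=[N-:1].COC[C:2]#[N:9]`

If only the group on C2 changes, what else changes along with the height of the barrier? Before that can be asked, the reaction has to be in view, and the methoxymethyl member can stand for all four: `CC(=O)[CH:6]=[N+:8]=[N-:1].COC[C:2]#[N:9]>>COC[C:2]1=[N:9][N:1]=[N:8][C@@H:6]1C(C)=O`. What has to be known at the outset is what the reacting atoms do. The diazo ketone `CC(=O)[CH:6]=[N+:8]=[N-:1]` is the same partner in every member, and its chain C6, N8, N1 offers two ends, C6 and N1. The other partner offers the two atoms of its cyano group, C2 and N9. Two bonds form, C6-C2 and N1-N9, and the reacting atoms make a ring of five atoms at the transition state. As drawn, C6-N8 drops to a single bond, and C2-N9, a triple bond in the partner, ends as a double bond. The drawn product is `COC[C:2]1=[N:9][N:1]=[N:8][C@@H:6]1C(C)=O`, in which C6 carries the acetyl group and one hydrogen, and C2 carries the group that varies.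

What differs, then, and where does it sit? The four partners are `COC[C:2]#[N:9]`, `CCC[C:2]#[N:9]`, `[N:9]#[C:2]C(F)(F)F` and `[N:9]#[C:2]c1ncco1`. In each of them the varied group is bonded directly to C2, an atom of a forming bond, and it stands two bonds from N9. Nothing else in the drawings changes. Two of the groups belong together as drawn: methoxymethyl and propyl both join C2 through a methylene end, and the next atom along is an oxygen in one and a carbon in the other. The trifluoromethyl group joins C2 through a carbon that bears three fluorine atoms. The oxazol-2-yl group joins it through a ring carbon that sits between the oxygen and the nitrogen of its own ring.

All of this is drawing, and a drawing holds no energy. How high is each barrier? One convention has to be stated before any figure can be trusted: the level is ωB97M-V/def2-TZVP//B3LYP-D3(BJ)/def2-SVP in the gas phase and the energies are given in electronic energy, unless something else is named; a barrier is counted from the separated molecules. Computed on that footing, the four members line up like this: in rising order of the barrier in electronic energy above the separated molecules at ωB97M-V/def2-TZVP//B3LYP-D3(BJ)/def2-SVP in the gas phase: the trifluoromethyl member, 17.2 kcal/mol; the oxazol-2-yl member, 20.5 kcal/mol; the methoxymethyl member, 23.4 kcal/mol; the propyl member, 25.6 kcal/mol. The series spans a range of 8.4 kcal/mol between the lowest and the highest value of the barrier in electronic energy above the separated molecules at ωB97M-V/def2-TZVP//B3LYP-D3(BJ)/def2-SVP in the gas phase in the series.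

A ranking by itself is only a list of heights. What has to be known next is which other quantity moves from member to member with it, and each candidate deserves its own hearing, one at a time. Begin with the energy of the whole step, from the separate molecules to the closed ring. In rising order of the reaction energy in electronic energy between the separate, relaxed molecules of the two sides at ωB97M-V/def2-TZVP//B3LYP-D3(BJ)/def2-SVP in the gas phase: the trifluoromethyl member, -13.0 kcal/mol, and the oxazol-2-yl member, -12.5 kcal/mol, about the same; the methoxymethyl member, -9.4 kcal/mol; the propyl member, -6.7 kcal/mol. Does the reaction energy go along with the barrier here?

Among the four members, in every pair that differs in both, the lower barrier in electronic energy above the separated molecules at ωB97M-V/def2-TZVP//B3LYP-D3(BJ)/def2-SVP in the gas phase goes with the lower reaction energy between the separate, relaxed molecules of the two sides; in one further pair the barrier differs though the reaction energy does not.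

Now to the saddle point itself. There C6-C2 and N1-N9 are forming bonds, and what has to be known is the distance across each. Take N1-N9. In rising order of the length of N1-N9 at the transition state: the propyl member, 2.18 Å, and the methoxymethyl member, 2.20 Å, about the same; the oxazol-2-yl member, 2.27 Å, and the trifluoromethyl member, 2.30 Å, about the same. And does the N1-N9 distance at the transition state go along with the barrier?

Among the four members, in every pair that differs in both, the lower barrier in electronic energy above the separated molecules at ωB97M-V/def2-TZVP//B3LYP-D3(BJ)/def2-SVP in the gas phase goes with the longer N1-N9 distance at the transition state; in two further pairs the barrier differs though that distance does not.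

That leaves the other new bond, C6-C2. What does it span in each member? The optimised structures have C6-C2 measuring 1.96 Å at the transition state of the methoxymethyl member and C6-C2 measuring 1.97 Å at the transition state of the propyl member. The two remaining partners give C6-C2 measuring 1.96 Å at the transition state of the trifluoromethyl member and C6-C2 measuring 1.95 Å at the transition state of the oxazol-2-yl member.

A distance is still only geometry, and a careful reader will ask what the bonding itself is doing at that point. One definition is needed for that: bond orders are Wiberg bond orders in the IAO basis, at B3LYP-D3(BJ)/def2-SVP. How evenly do the two new bonds come on? One figure per member answers this, and the calculation has a synchronicity of 0.73 at the transition state of the trifluoromethyl member and a synchronicity of 0.75 at the transition state of the oxazol-2-yl member. The partners with a methylene end carry a synchronicity of 0.80 at the transition state of the methoxymethyl member and a synchronicity of 0.82 at the transition state of the propyl member.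

How far have the new bonds come by that point? On average the two forming bonds stand at 36% of their change in bond order at the transition state of the trifluoromethyl member, and on average the two forming bonds stand at 37% of their change in bond order at the transition state of the oxazol-2-yl member. For the pair with a methylene end, on average the two forming bonds stand at 39% of their change in bond order at the transition state of the methoxymethyl member, and on average the two forming bonds stand at 39% of their change in bond order at the transition state of the propyl member.

Which of the two new bonds stands further on, in the cases where the calculation can tell? At the transition state of the trifluoromethyl member, C6-C2 is further along than N1-N9. At the transition state of the oxazol-2-yl member, N1-N9 is less advanced than C6-C2.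

One question remains: where on the path does the saddle point lie? The transition state is early in all four members.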